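In `C[CH:7]=[N+:4]=[N-:9].C[C:2]#[C:8]c1ncco1>>C[C@@H:7]1[N:4]=[N:9][C:2](C)=[C:8]1c1ncco1`, a diazo compound meets an alkyne that carries an oxazol-2-yl group; `C[CH:7]=[N+:4]=[N-:9].C[C:2]#[C:8]c1ccccn1>>C[C@@H:7]1[N:4]=[N:9][C:2](C)=[C:8]1c1ccccn1` is the same reaction with a 2-pyridyl group in its place. On the diazo partner, C7 bears a methyl group and a hydrogen, N4 stands next to C7, and N9 is the terminal nitrogen. On the alkyne, C2 bears a methyl group and C8 bears the ring. Two new bonds form, C7-C8 and N9-C2, and the product ring holds five atoms: C7, N4, N9, C2 and C8. C7-N4 drops to a single bond, and the triple bond between C2 and C8 becomes a double bond.

The one change sits directly on C8, an atom that gains a bond. The oxazol-2-yl group is a ring of five atoms, and the 2-pyridyl group is a ring of six. In both, the ring carbon attached to C8 has a ring nitrogen as neighbour, and in the oxazol-2-yl group that carbon also has the ring oxygen as neighbour.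

The forecaster reasoned that the barrier would depend mainly on how strongly the ring on C8 would lower the empty orbital of the alkyne. The forecaster judged the 2-pyridyl group to be a moderate acceptor. The forecaster expected a strong inductive pull from the oxazol-2-yl carbon between nitrogen and oxygen. That pull should make the alkyne a better electrophile toward the diazo carbon. The forecaster thought the oxygen-bearing part of the oxazole ring would partly offset this effect. The forecaster concluded that the oxazol-2-yl member would have the lower barrier, and it guessed a figure for the gap between the two.

Energies are given in electronic energy at ωB97M-V/def2-TZVP//B3LYP-D3(BJ)/def2-SVP in the gas phase, unless something else is named, and a barrier is counted from the complex of the two partners. The blind forecast that the oxazol-2-yl member would have the lower barrier holds: the barrier in electronic energy above the complex of the two partners at ωB97M-V/def2-TZVP//B3LYP-D3(BJ)/def2-SVP in the gas phase for the oxazol-2-yl member, 14.8 kcal/mol, is lower than that for the 2-pyridyl member, 17.5 kcal/mol. Now the size of the effect: the blind forecast of 1.5 kcal/mol for the gap by which the oxazol-2-yl member would lie below the other, both barriers taken in electronic energy above the complex of the two partners at ωB97M-V/def2-TZVP//B3LYP-D3(BJ)/def2-SVP in the gas phase, came out 1.2 kcal/mol too small, which counts as a hit. In the calculation, the barrier in electronic energy above the complex of the two partners at ωB97M-V/def2-TZVP//B3LYP-D3(BJ)/def2-SVP in the gas phase of the 2-pyridyl member lies 2.7 kcal/mol above that of the oxazol-2-yl member.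

The reacting atoms of each transition state form a ring of five atoms. The bonds to look at are C7-C8, on the atom that carries the changed group, and then N9-C2, on the alkyne carbon that carries the methyl group. Bond orders are Wiberg bond orders in the IAO basis, at B3LYP-D3(BJ)/def2-SVP. The two members are about the same in the C7-C8 distance, the N9-C2 distance, the share of its change in bond order that C7-C8 has made and the share of its change in bond order that N9-C2 has made, all at the transition state. The transition state is early in both members.

For the finished ring, the calculation finds that the reaction energy in electronic energy between the minima at the two ends of the path at ωB97M-V/def2-TZVP//B3LYP-D3(BJ)/def2-SVP in the gas phase for the 2-pyridyl member, -56.0 kcal/mol, is higher than that for the oxazol-2-yl member, -58.7 kcal/mol. A second set of barriers comes from the method of the geometries themselves. The oxazol-2-yl member has a barrier of 13.9 kcal/mol in electronic energy above the complex of the two partners at B3LYP-D3(BJ)/def2-SVP in the gas phase for the oxazol-2-yl member. The 2-pyridyl member has a barrier of 16.9 kcal/mol in electronic energy above the complex of the two partners at B3LYP-D3(BJ)/def2-SVP in the gas phase for the 2-pyridyl member.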